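Two bonds have to be made in `CC(C)(C)[N:7]=[N+:6]=[N-:9].C[C:2]1=[CH:1]C1>>CC(C)(C)[N:7]1[N:6]=[N:9][C@:2]2(C)C[C@H:1]12`: N7-C1 and N9-C2. No bond breaks outright: N7-N6 drops to a single bond, and C1-C2 drops to a single bond. The step drawn here, read from left to right, is a 1,3-dipolar cycloaddition of an azide to an alkene. The azide `CC(C)(C)[N:7]=[N+:6]=[N-:9]` carries a tert-butyl group on N7, its quaternary carbon attached directly to that nitrogen and bearing three methyl groups. N7 is joined by a double bond to N6, which has the formal positive charge. N6 is joined by a second double bond to N9, the terminal nitrogen, which has the formal negative charge and bears no substituent. The alkene `C[C:2]1=[CH:1]C1` is a cyclopropene: a three-membered ring of C1, C2 and a methylene carbon, with the double bond C1-C2 inside the ring. C2 bears a methyl group, and C1 bears one hydrogen. The step as drawn joins the substituted nitrogen N7 to the hydrogen-bearing carbon C1, and the terminal nitrogen N9 to the methyl-bearing carbon C2. At the saddle point the reacting atoms form a ring of five atoms. The product `CC(C)(C)[N:7]1[N:6]=[N:9][C@:2]2(C)C[C@H:1]12` has a new five-membered ring of N7, N6, N9, C2 and C1, which shares the C1-C2 bond with the three-membered ring. The new ring keeps a double bond between N6 and N9, and no atom of the product has a formal charge. N7 now bears the tert-butyl group, C1 its hydrogen and a new bond to nitrogen, and C2 its methyl group and a new bond to nitrogen. Gas phase, electronic energies, barriers from the separated molecules; the geometries come from B3LYP-D3(BJ)/def2-SVP. From B3LYP/def2-SVP to B3LYP-D3(BJ)/def2-SVP this step's barrier goes from 17.2 kcal/mol to 10.0 kcal/mol: by -7.2 kcal/mol. The 443 steps of its class computed alike show -7.8 kcal/mol in the median for that change, eight of ten between -9.4 kcal/mol and -6.3 kcal/mol: this step lies inside that span. The barrier at B3LYP/def2-SVP with the class's median added came within 1.6 kcal/mol of the barrier at B3LYP-D3(BJ)/def2-SVP in eight of ten or more of these steps: allow for as much on a next step of the class. For this step too the sum came within the allowance: 9.4 kcal/mol, 0.6 kcal/mol from its barrier at B3LYP-D3(BJ)/def2-SVP.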